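Read the drawing first, and look at which groups sit around the reacting atoms: `COC(=O)[C:6]#[N+:3][O-:5].FC(F)(F)Oc1ccc([C:8]#[N:1])cc1>>COC(=O)[c:6]1[n:3][o:5][c:8](-c2ccc(OC(F)(F)F)cc2)[n:1]1`. On the left, the ester group is bonded straight to C6, and C6 is triple-bonded to N3, which carries O5. In the other molecule, C8 and N1 make up the cyano group, C8 is bonded to a benzene ring, and that ring carries the trifluoromethoxy group at the para position.

As drawn, from left to right, this step is a 1,3-dipolar cycloaddition of a nitrile oxide to a cyano group. Partner A is `COC(=O)[C:6]#[N+:3][O-:5]`, which bears N3, O5 and C6, and partner B is `[N:1]#[C:8]c1ccc(OC(F)(F)F)cc1`, which bears N1 and C8.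

Two bonds form, C6-N1 and O5-C8. The product holds a five-membered ring with two nitrogens and one oxygen. C6 keeps the ester group and C8 keeps the benzene ring.

Anyone planning to make this ring has a few plain questions. Is there an intermediate on the way, or does the pair go straight through? What does each new bond look like at the top of the climb? Which partner gives electrons? Which partner pays for getting bent into shape? How high is the climb, and where does the step end?

The path has a single stage. The optimised structure at the top has C6-N1 at 1.98 Å and O5-C8 at 2.44 Å at the transition state. The finished ring has C6-N1 at 1.37 Å at the product end of the path and O5-C8 at 1.35 Å. The top structure has a single imaginary frequency of 381i cm-1. In the motion that carries the pair across, C6-N1 makes up 70% of the stretching of the two forming bonds in the imaginary mode, and O5-C8 makes up 30% of the stretching of the two forming bonds in the imaginary mode.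

Now the bonding itself. Bond orders are Wiberg bond orders in the IAO basis and charges are IAO charges, at B3LYP-D3(BJ)/def2-SVP. The bond order of O5-C8 at the transition state, 0.16, is smaller than that of C6-N1, 0.34. C6-N1 stands at 27% of its change in bond order at the transition state, and O5-C8 stands at 14% of its change in bond order. Along the path O5-C8 lags behind C6-N1. The two forming bonds have made 21% of their change in bond order on average at the transition state, and the saddle point is early.

Which way do the electrons go? Across the pair, partner B has given up 0.07 e of charge at the transition state, and partner A has taken up 0.07 e of charge at the transition state.

Now for the price of all this. Here the level is ωB97M-V/def2-TZVP//B3LYP-D3(BJ)/def2-SVP in the gas phase, energies are told in enthalpy and a barrier is measured from the separated molecules, save where something else is named. The climb comes out as a barrier of 14.0 kcal/mol at ωB97M-V/def2-TZVP//B3LYP-D3(BJ)/def2-SVP in the gas phase, in enthalpy, above the separated molecules.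

What does it take to bend each partner into shape? The electronic distortion energy of partner A at B3LYP-D3(BJ)/def2-SVP in the gas phase, 19.2 kcal/mol, is larger than that of partner B, 2.8 kcal/mol. Once bent, the partners feel an electronic interaction energy of -12.1 kcal/mol between the two distorted partners at the transition state at B3LYP-D3(BJ)/def2-SVP in the gas phase.

Where does the step end? The calculation closes it with a -58.7 kcal/mol reaction energy at ωB97M-V/def2-TZVP//B3LYP-D3(BJ)/def2-SVP in the gas phase, in enthalpy, between the separate, relaxed molecules of the two sides.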